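The bonds to be made in `CC(=O)/[CH:10]=[N+:9](\C)[CH2-:7].COB(OC)[C:4]#[CH:2]>>COB(OC)[C:4]1=[CH:2][C@@H:10](C(C)=O)[N:9](C)[CH2:7]1` are C10-C2 and C7-C4; as drawn, none breaks. C2-C4 is a triple bond on the left and a double bond on the right, and N9-C10 goes from double to single. Both new bonds reach the two carbons of that triple bond, and they come from two ends of one partner, C7 and C10, with N9 between them. The partner `[CH2-:7]/[N+:9](C)=[CH:10]/[C:3](C)=[O:8]` carries a formal plus charge on N9 and a formal minus charge on C7. The product `COB(OC)C1=C[C@@H](C(C)=O)N(C)C1` holds a five-membered ring with one nitrogen in it.

What changes from one member to the next? The partner with the formal charges stays the same in all five, with its methyl group on N9 and its carbonyl group on C10. The other partner is always a terminal alkyne: C2 bears a hydrogen, and the group that varies stands directly on C4, a reacting atom. Its five forms are `[CH:2]#[C:4]B(OC)OC` with dimethoxyboryl, `[CH:2]#[C:4]C(F)(F)F` with trifluoromethyl, `[CH:2]#[C:4]Cl` with chloro, `[CH:2]#[C:4]Br` with bromo and `[CH:2]#[C:4]c1cccnc1` with 3-pyridyl. In every product the group remains on C4, now a ring atom bonded to C7.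

Grouped by the atom that joins the group to C4, the five fall into three sets: boron in the dimethoxyboryl member, a halogen in the chloro and bromo members, and carbon in the trifluoromethyl and 3-pyridyl members. The boron carries two methoxy groups. The carbon of the trifluoromethyl group bears three fluorines, and that of the 3-pyridyl group is a ring atom, with the ring nitrogen two bonds away from it.

How high is the climb for each member? Unless something else is named, an energy here is an electronic energy at ωB97M-V/def2-TZVP on geometries from B3LYP-D3(BJ)/def2-SVP in the gas phase and a barrier is counted from the separated molecules. The barrier in electronic energy above the separated molecules at ωB97M-V/def2-TZVP//B3LYP-D3(BJ)/def2-SVP in the gas phase for the trifluoromethyl member, -1.6 kcal/mol, is lower than that for the dimethoxyboryl member, 0.1 kcal/mol. The chloro and bromo members stand side by side: the barrier in electronic energy above the separated molecules at ωB97M-V/def2-TZVP//B3LYP-D3(BJ)/def2-SVP in the gas phase for the chloro member, 4.3 kcal/mol, and that for the bromo member, 3.5 kcal/mol, are about the same. For the 3-pyridyl member the calculation arrives at a barrier for the 3-pyridyl member of 4.6 kcal/mol in electronic energy above the separated molecules at ωB97M-V/def2-TZVP//B3LYP-D3(BJ)/def2-SVP in the gas phase. Across the five members this spans a range of 6.2 kcal/mol between the lowest and the highest value of the barrier in electronic energy above the separated molecules at ωB97M-V/def2-TZVP//B3LYP-D3(BJ)/def2-SVP in the gas phase in the series.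

Which quantity goes along with these barriers? Take the energy of the whole step. In rising order of the reaction energy in electronic energy between the separate, relaxed molecules of the two sides at ωB97M-V/def2-TZVP//B3LYP-D3(BJ)/def2-SVP in the gas phase: the trifluoromethyl member, -82.7 kcal/mol, and the chloro member, -82.6 kcal/mol, and the bromo member, -82.0 kcal/mol, about the same; the 3-pyridyl member, -75.6 kcal/mol; the dimethoxyboryl member, -69.9 kcal/mol. Does the reaction energy go along with the barrier here?

Among the five members, in three of the six pairs that differ in both, the lower barrier in electronic energy above the separated molecules at ωB97M-V/def2-TZVP//B3LYP-D3(BJ)/def2-SVP in the gas phase goes with the lower reaction energy between the separate, relaxed molecules of the two sides, in the other three with the higher: the two do not go one way together; in two further pairs the barrier differs though the reaction energy does not.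

The bond to read now is C10-C2 at the transition state, and the quantity is its length. In rising order of the length of C10-C2 at the transition state: the dimethoxyboryl member, 2.22 Å; the 3-pyridyl member, 2.31 Å; the trifluoromethyl member, 2.52 Å; the chloro member, 2.58 Å, and the bromo member, 2.59 Å, about the same. Does that length go along with the barrier?

Among the five members, in five of the eight pairs that differ in both, the lower barrier in electronic energy above the separated molecules at ωB97M-V/def2-TZVP//B3LYP-D3(BJ)/def2-SVP in the gas phase goes with the shorter C10-C2 distance at the transition state, in the other three with the longer: the two do not go one way together.

Charges are IAO charges and bond orders are Wiberg bond orders in the IAO basis, at B3LYP-D3(BJ)/def2-SVP. How far has C10-C2 come by the saddle point, as a share of its whole change in bond order? The transition state is early in all five members. In rising order of the share of its change in bond order that C10-C2 has made at the transition state: the bromo member, 18%, and the chloro member, 18%, and the trifluoromethyl member, 19%, about the same; the 3-pyridyl member, 28%, and the dimethoxyboryl member, 31%, about the same.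

The other new bond has its own shares: C7-C4 stands at 21% of its change in bond order at the transition state of the dimethoxyboryl member, and C7-C4 stands at 23% of its change in bond order at the transition state of the 3-pyridyl member. In the two halogen members, C7-C4 stands at 24% of its change in bond order at the transition state of the chloro member, and C7-C4 stands at 23% of its change in bond order at the transition state of the bromo member. C7-C4 stands at 20% of its change in bond order at the transition state of the trifluoromethyl member, and C7-C4 and C10-C2 are about equally far along at the transition state of the trifluoromethyl member.

One atom remains to ask about, the one that bears the group that varies. What charge does C4 carry at the transition state in each member? In rising order of the charge on C4 at the transition state: the bromo member, -0.20 e, and the dimethoxyboryl member, -0.19 e, about the same; the chloro member, -0.14 e, and the trifluoromethyl member, -0.14 e, about the same; the 3-pyridyl member, -0.08 e. Does that charge go along with the barrier?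

Among the five members, in four of the six pairs that differ in both, the lower barrier in electronic energy above the separated molecules at ωB97M-V/def2-TZVP//B3LYP-D3(BJ)/def2-SVP in the gas phase goes with the more negative charge on C4 at the transition state, in the other two with the less negative: the two do not go one way together; in two further pairs the barrier differs though that charge does not.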